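Two drawn steps open this discussion: `C=[C:13]([N:3]=[C:7](C)C)[OH:12]>>C=[C:13]=[N:3][C:7](C)(C)[OH:12]` is the first reaction and `C[C:9](=[CH2:6])[N:1]([OH:11])[NH:10]N>>C[C:9]([CH3:6])([N:1]=[O:11])[NH:10]N` is the second reaction. Each is read here from its structures outward, beginning with the atoms that change partners.

The first reaction takes up `C=[C:13]([OH:12])[N:3]=[C:7](C)C`, an open chain with no ring in it. Its central carbon, C13, carries a methylene end through a double bond, a hydroxyl group through O12, and N3 through a single bond. N3 is in turn joined by a double bond to C7, and C7 bears two methyl groups. The hydroxyl group changes its carbon: C13-O12 breaks, and C7-O12 forms, with the oxygen passing from one neighbour of N3 to the other. Every hydrogen keeps its atom from start to end, the hydrogen on O12 included. The double bond at N3 shifts in the same step: C7-N3 drops to a single bond, and C13-N3 rises to a double bond. The product, `C=[C:13]=[N:3][C:7](C)(C)[OH:12]`, has what the reactant lacks, two double bonds that share C13, running from the methylene end through C13 to N3. C7 now holds four single bonds, to N3, to O12 and to the two methyl groups. At the transition state the reacting atoms make up a ring of four atoms, C13, N3, C7 and O12. What does the calculation give for carrying O12 from C13 to C7?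

Each barrier is counted from the minimum at the reactant end of the path; all stand at ωB97M-V/def2-TZVP on geometries from B3LYP-D3(BJ)/def2-SVP in the gas phase. Temperature 298.15 K; zero-point and thermal terms from a frequency calculation at B3LYP-D3(BJ)/def2-SVP. The first reaction's barrier in kcal/mol: electronic energy 56.3; with zero-point energy 54.5; enthalpy 54.1; free energy (harmonic, 1 atm) 55.9; free energy (low modes after Grimme, 1 M) 55.3.

The second reaction takes up `[CH2:6]=[C:9](C)[N:1]([OH:11])[NH:10]N`, again an open chain with no ring. Here C9 carries a methyl group, C6 as a methylene end through a double bond, and N1. N1 bears a hydroxyl group, made of O11 and H11, and also N10, which holds one hydrogen and a terminal amino group. Three nitrogens stand in a row. Two atoms move in this reaction. H11 passes from oxygen to the methylene end: O11-H11 breaks and C6-H11 forms. N10 passes, with its amino group, from N1 to C9: N1-N10 breaks and N10-C9 forms. C9-C6 drops to a single bond, and N1-O11 rises to a double bond. The product, `C[C:9]([CH3:6])([N:1]=[O:11])[NH:10]N`, shows a nitroso group at N1, and the row of three nitrogens is gone. C9 now holds four single bonds, to the original methyl group, to C6, which has become a methyl group of its own, to N1 and to N10. At the transition state the reacting atoms make up a ring of six atoms, C6, H11, O11, N1, N10 and C9.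

The barrier of the second reaction, kind by kind, in kcal/mol: 56.6 (electronic energy), 53.1 (with zero-point energy), 52.9 (enthalpy), 53.6 (free energy, harmonic, 1 atm), 53.5 (free energy, low modes after Grimme, 1 M). From 1 atm to 1 M neither free-energy barrier moves: in each reaction one species becomes one saddle point. What is left of the last step once the standard state is set aside, about -0.5 in the first reaction and about -0.1 kcal/mol in the second, is the low modes' treatment after Grimme.

Back at the drawings, each reactant is an open chain with a methylene end and a hydroxyl group. The hydroxyl group sits on carbon in the first reaction and on nitrogen in the second reaction. Each drawing counts seven heavy atoms: five carbons, one nitrogen and one oxygen in the first reaction, three carbons, three nitrogens and one oxygen in the second reaction. The first reaction forms one bond and breaks one, the second reaction forms two and breaks two, and each has two further bonds that change order. The moving group of the first reaction is a hydroxyl group that stays whole; in the second reaction a hydrogen moves, and so does a nitrogen with its amino group. The methylene end of the first reaction keeps its double bond throughout, whereas the methylene end of the second reaction takes up a hydrogen and becomes a methyl group. The products differ as well: two double bonds sharing a carbon in the first reaction, a nitroso group and a chain of two nitrogens on one carbon in the second reaction.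

Side by side, in the second reaction a hydrogen is among the atoms whose bonds form or break, in the first reaction none is; both start from one molecule and end as one; the two are paired because their electronic barriers lie within 5.0 kcal/mol, their heavy atoms within three, they share no molecule and are not of one class. The two barriers, within 1.0 kcal/mol of each other in electronic energy, lie 1.8 kcal/mol apart in free energy (low modes after Grimme, 1 M), the first reaction's the higher. Zero-point energy gives +1.7, the step to enthalpy -0.2, the step to free energy +1.1 and the last step -0.5 kcal/mol to the first reaction's barrier less the second's: in sum +2.1 kcal/mol, from -0.3 kcal/mol in electronic energy to +1.8 kcal/mol in free energy (low modes after Grimme, 1 M); a plus raises the first reaction's barrier against the second's. The largest of the four parts is that of zero-point energy; among pairs of this kind (a hydrogen at the changing bonds in one reaction alone; both from one molecule to one) chosen as this one is, computed alike, in which one step leads at all, it is that step in 74 of every 100. With zero-point energy the second reaction's barrier changes by -3.5 and the first reaction's by -1.8 kcal/mol: the lower step is the second reaction's.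

O11-H11 sits, in the second reaction as drawn, in the hydroxyl group on N1. The drawings show nine bonds to hydrogen at the start of the first reaction and nine at the start of the second. Above 2,500 cm-1 the first reaction has nine modes in the reactant and nine at the saddle point, the second nine and eight; in both the first count equals the number of bonds to hydrogen atoms; the second reaction has one such mode fewer at its saddle point and one bond to hydrogen that breaks, O11-H11; the first reaction has none fewer and none that breaks. The first reaction's zero-point step has -0.1 from the modes above 2,500 cm-1 and -1.7 kcal/mol from all other modes together, the second's -5.1 and +1.6 kcal/mol: the part of the modes above 2,500 cm-1 is the lower in the second reaction. In this pair, as in 79 of 100 of its kind, the lower zero-point step is that of the reaction with a hydrogen among the atoms whose bonds form or break; here every pair of the kind is counted, whichever step leads, and only the two zero-point steps are compared. The modes above 2,500 cm-1 are the stretches of the bonds to hydrogen; in the second reaction the hydrogen whose bond breaks has no such stretch at the saddle point, and that stretch's zero-point energy comes off the barrier; the modes above 2,500 cm-1 put 5.0 kcal/mol between the two zero-point steps, and all other modes together close 3.3 kcal/mol of that gap again.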